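Student: In `CO[C:7]1=[N:1][C@H:4](c2ccc(Cl)cc2)[CH2:9]1>>CO[C:7](/[N:1]=[CH:4]/c1ccc(Cl)cc1)=[CH2:9]`, which bonds have to change, and what does the calculation give for the barrier of this step?

Tutor: Start with the bonds named by their labels. C9-C4 breaks, and no bond forms between atoms that were unbonded in the reactant. C9-C7 rises to a double bond, N1-C4 rises to a double bond, and C7-N1 drops to a single bond. As drawn, from left to right, this step is a four-electron ring opening of a 1-azetine.

Now take the reactant atom by atom. It is a ring of four atoms, C7, N1, C4 and C9, in which C7-N1 is the double bond and the other three ring bonds are single. C7 carries a methoxy group outside the ring, which makes it a carbon bonded to oxygen, nitrogen and carbon. N1 bears no substituent and has its two ring neighbours alone. C4 bears one hydrogen and a para-chlorophenyl group, and it is a stereocentre, drawn with a defined configuration. C9 is a methylene carbon with two hydrogens, and it stands between C7 and C4. The bond that breaks lies across the ring from the drawn double bond, and it joins that methylene carbon to the carbon bearing the aryl ring.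

The product `[CH2:9]=[C:7](/[N:1]=[CH:4]/c1ccc(Cl)cc1)OC` has no ring other than the aryl ring. Its new feature is an open chain running C9, C7, N1, C4, with a double bond at each end and a single bond in the middle. C9 is now a terminal methylene carbon, and C7 keeps its methoxy group. C4 bears its hydrogen and the aryl ring, is no longer a stereocentre, and has the aryl ring drawn trans to C7 across its double bond to N1.

On geometries from B3LYP-D3(BJ)/def2-SVP throughout: electronic energies in the gas phase, with barriers from the reactant at its lowest located minimum. 28.4 kcal/mol at B3LYP/def2-SVP, 28.4 kcal/mol at B3LYP-D3(BJ)/def2-SVP: this step's barrier moves by 0.0 kcal/mol between the two. The 328 steps of its class computed alike show -0.3 kcal/mol in the median for that change, eight of ten between -1.3 kcal/mol and +0.3 kcal/mol: this step lies inside that span. Between B3LYP/def2-SVP and B3LYP-D3(BJ)/def2-SVP the class's median move is small, -0.3 kcal/mol: on a next step of this class computed alike it is the allowance that counts: 1.0 kcal/mol around the barrier at B3LYP/def2-SVP with the median added, as in eight of ten or more of these steps. On this step itself 28.4 kcal/mol with the median added gives 28.1 kcal/mol, 0.3 kcal/mol from the 28.4 kcal/mol at B3LYP-D3(BJ)/def2-SVP: within that allowance.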